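Read the drawing with me: `CC(C)(C)[N:4]=[N+:5]=[N-:1].C/[CH:2]=[CH:9]\C=O>>CC(C)(C)[N:4]1[N:5]=[N:1][C@@H:9](C=O)[C@H:2]1C`. Which groups stand at the reacting atoms? N4 carries the tert-butyl group, C2 carries a methyl group, and C9 carries the aldehyde group. What has to change? N4-C2 forms, N1-C9 forms, and both C2-C9 and N4-N5 drop to a single bond, so a ring of five atoms closes.

As drawn, from left to right, this step is a 1,3-dipolar cycloaddition of an azide to an alkene.

Now, what would you expect from the structures alone? The forecaster reasoned that the aldehyde group would make the alkene electron-poor. It reasoned, mistakenly, that the filled orbital of the azide and the empty orbital of the alkene should pair N1 with C2, and hence that joining N1 to C9 should be the less favourable orientation; in fact that filled orbital is largest on the substituted nitrogen, so these orbitals pair N4 with C2. The forecaster argued that the tert-butyl group and the methyl group would meet on neighbouring ring atoms, and that this should make the path harder. It expected the s-cis arrangement of the aldehyde group to add to a barrier counted from separated molecules. The forecaster expected the change of a pi bond of the alkene and one of the azide into two sigma bonds to release energy. It expected that gain to be reduced by lost conjugation of the aldehyde group, by eclipsing of the methyl and aldehyde groups in the ring and by the tert-butyl group next to the methyl group.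

So how high is the climb? Before we count anything, note that energies are given in electronic energy at ωB97M-V/def2-TZVP//B3LYP-D3(BJ)/def2-SVP in the gas phase and a barrier is counted from the separated molecules, unless something else is named. The calculation finds a 17.1 kcal/mol barrier above the separated molecules, in electronic energy at ωB97M-V/def2-TZVP//B3LYP-D3(BJ)/def2-SVP in the gas phase. The blind forecast of 23.0 kcal/mol for the barrier in electronic energy above the separated molecules at ωB97M-V/def2-TZVP//B3LYP-D3(BJ)/def2-SVP in the gas phase turned out 5.9 kcal/mol too high.

Where do you start counting? Two partners can settle into a complex on the way in, and that minimum is a starting point of its own. Counting from it, you meet a 20.9 kcal/mol barrier above the complex of the two partners, in electronic energy at ωB97M-V/def2-TZVP//B3LYP-D3(BJ)/def2-SVP in the gas phase.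

What happens if you keep the geometries and change the method? With the saddle point and the minima on both sides kept as optimised at B3LYP-D3(BJ)/def2-SVP, the barrier in electronic energy above the separated molecules in the gas phase comes to 12.3 kcal/mol at B3LYP-D3(BJ)/def2-SVP, 11.4 kcal/mol at B3LYP-D3(BJ)/6-31G(d), 14.5 kcal/mol at M06-2X/6-31G(d), 19.1 kcal/mol at M06-2X/def2-TZVP and 17.1 kcal/mol at ωB97M-V/def2-TZVP. Go through the changes one at a time. Set against B3LYP-D3(BJ)/def2-SVP, B3LYP-D3(BJ)/6-31G(d)//B3LYP-D3(BJ)/def2-SVP moves the barrier, counted from the separated molecules, by 0.9 kcal/mol: the two values count as about the same; both barriers are in electronic energy in the gas phase. Next, set against B3LYP-D3(BJ)/def2-SVP, M06-2X/6-31G(d)//B3LYP-D3(BJ)/def2-SVP raises the barrier, counted from the separated molecules, by 2.2 kcal/mol; both barriers are in electronic energy in the gas phase. Then, set against B3LYP-D3(BJ)/def2-SVP, M06-2X/def2-TZVP//B3LYP-D3(BJ)/def2-SVP raises the barrier, counted from the separated molecules, by 6.8 kcal/mol; both barriers are in electronic energy in the gas phase.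

And where does the step lead? The step has a reaction energy of -25.5 kcal/mol between the separate, relaxed molecules of the two sides, in electronic energy at ωB97M-V/def2-TZVP//B3LYP-D3(BJ)/def2-SVP in the gas phase. The blind forecast of -27.0 kcal/mol for the reaction energy in electronic energy between the separate, relaxed molecules of the two sides at ωB97M-V/def2-TZVP//B3LYP-D3(BJ)/def2-SVP in the gas phase turned out 1.5 kcal/mol too low, which counts as a hit. The path has a reaction energy of -20.2 kcal/mol between the minima at the two ends of the path, in electronic energy at ωB97M-V/def2-TZVP//B3LYP-D3(BJ)/def2-SVP in the gas phase. The same path shows a reaction energy of -13.8 kcal/mol between the minima at the two ends of the path, in electronic energy at B3LYP-D3(BJ)/def2-SVP in the gas phase.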